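In `C[Si](C)(C)[C:5]1=[CH:6][CH:8]=[CH:3][C:9](C)(C)[S:2]1>>C[Si](C)(C)[C:5](/[CH:6]=[CH:8]\[CH:3]=[C:9](C)C)=[S:2]`, one bond has to be broken, S2-C9, and no new pair of atoms has to be joined. The starting molecule is a six-membered ring of one sulfur and five carbon atoms, running from S2 through C5, C6, C8, C3 and C9 back to S2, with double bonds at C6-C5 and C3-C8. C9, a saturated carbon, bears two methyl groups; C5, a doubly bonded carbon, bears a trimethylsilyl group. C6, C8 and C3 each carry one hydrogen atom. When S2-C9 breaks, the ring opens to a chain of six atoms with S2 at one end and C9 at the other. The double bonds shift along this chain: S2-C5 rises to a double bond, C6-C5 drops to a single bond, C8-C6 rises to a double bond, C3-C8 drops to a single bond, and C9-C3 rises to a double bond. S2 is now bonded to C5 alone, as a thiocarbonyl sulfur. As drawn, this reaction is a six-electron ring opening of a 2H-thiopyran, in which the bond from sulfur to the saturated ring carbon breaks, to an open-chain thiocarbonyl compound with a cis middle double bond; a card (the numbers of one class's reactions, counted together) of that class is counted over 37 such reactions that we have computed ourselves; they all start from 2,2-dimethyl-2H-thiopyran, a 2,2-dimethyl-2H-thiopyran with one further group at position 3, 4, 5 or 6, or a 2H-thiopyran whose only group stands at position 6. Electronic energies throughout, at ωB97M-V/def2-TZVP//B3LYP-D3(BJ)/def2-SVP in the gas phase; barriers are measured from the minimum at the reactant end of the path. On the card the middle eight tenths of the barriers run from 30.2 kcal/mol to 32.4 kcal/mol, around a median of 31.6 kcal/mol. On its own members, one left out at a time, the card's estimate errs by 1.2 kcal/mol on the mean and stays within two kcal/mol for 89% of them. Estimated from the other members alone, this reaction's barrier is 31.5 kcal/mol. Computed for this reaction itself, the barrier is 32.2 kcal/mol. Held against the range that eight in ten of the card's barriers fill, this barrier lies inside it. Estimate and calculation lie 0.7 kcal/mol apart, the estimate too low; on the mean the card errs by 1.2 kcal/mol, so this miss is the smaller. At the saddle point, the card has S2-C9 between 2.61 Å and 2.70 Å in eight of ten reactions and estimates 2.65 Å; calculated: 2.70 Å.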